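Look at what sits on the reacting atoms in `CCC(=O)[C:7]#[N+:8][N-:1]C.[CH2:2]=[O:4]>>CCC(=O)[C:7]1=[N:8][N:1](C)[CH2:2][O:4]1`. C7 carries a ketone carbonyl group that ends in an ethyl group, and N1 carries a methyl group. N8, between them, bears no substituent and a formal positive charge, while N1 has a formal negative charge. C2 bears two hydrogens, and O4 bears nothing else. Partner A is `CCC(=O)[C:7]#[N+:8][N-:1]C`, which bears N1, C7 and N8, and partner B is `[CH2:2]=[O:4]`, which bears C2 and O4. The step drawn here, read from left to right, is a 1,3-dipolar cycloaddition of a nitrile imine to a carbonyl group.

Which bonds have to change? Two bonds form, C7-O4 and N1-C2, and a ring of five atoms closes. In the drawing, O4-C2 drops to a single bond and C7-N8 drops to a double bond. So you have three questions to settle. How far have these bonds come at the transition state, which partner gives electrons, and what does it cost to bend each partner into shape?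

Start with the lengths: the optimised structure has C7-O4 at 2.19 Å and N1-C2 at 2.09 Å at the transition state. For comparison, the finished ring has a C7-O4 distance of 1.38 Å at the product end of the path and an N1-C2 distance of 1.46 Å. Now, how far has each bond come? By bond order is meant the Wiberg bond order in the IAO basis, by charge the IAO charge, at B3LYP-D3(BJ)/def2-SVP. C7-O4 stands at 19% of its change in bond order at the transition state, and N1-C2 stands at 32% of its change in bond order. The two multiple bonds of the drawing show O4-C2 with a bond order of 1.62 and C7-N8 with a bond order of 2.07. Where does this saddle point lie between reactants and product? The transition state is early, and along the path the bonds change in one stage.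

Which partner gives electrons? Partner A has given up 0.17 e of charge at the transition state, and partner B has taken up 0.17 e of charge at the transition state. On the orbital side, the gap from the HOMO of partner A to the LUMO of partner B at B3LYP-D3(BJ)/def2-SVP, 5.2 eV, is smaller than the gap from the HOMO of partner B to the LUMO of partner A at B3LYP-D3(BJ)/def2-SVP, 5.8 eV.

Now the energies. What follows is electronic energy with zero-point energy at ωB97M-V/def2-TZVP on geometries from B3LYP-D3(BJ)/def2-SVP in the gas phase, with each barrier counted from the separated molecules, wherever nothing else is named. What does the bending cost? In the calculation, the electronic distortion energy of partner A at B3LYP-D3(BJ)/def2-SVP in the gas phase, 15.2 kcal/mol, is larger than that of partner B, 4.4 kcal/mol. Against that cost stands an electronic interaction energy of -21.0 kcal/mol between the two distorted partners at the transition state at B3LYP-D3(BJ)/def2-SVP in the gas phase.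

How high is the climb from the separated partners? The calculation gives a 5.2 kcal/mol barrier at ωB97M-V/def2-TZVP//B3LYP-D3(BJ)/def2-SVP in the gas phase, in electronic energy with zero-point energy, above the separated molecules. And where does the step end? It ends at a -54.8 kcal/mol reaction energy at ωB97M-V/def2-TZVP//B3LYP-D3(BJ)/def2-SVP in the gas phase, in electronic energy with zero-point energy, between the separate, relaxed molecules of the two sides.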